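`C=[C:7]=[C:4](C)[CH2:3]C.O[N:6]=[O:1]`

Look at the ring of reacting atoms at the saddle point: six of them, C3, C7, C4, N6, O1 and H3. Trace it round with me. The reactants are `C=[C:7]=[C:4](C)[CH2:3]C` and `O[N:6]=[O:1]`, and the product is `C=[C:7]1[C:4](C)([N:6](O)[OH:1])[CH:3]1C`. What has to happen? Three bonds form: C7-C3 closes, N6-C4 is a new bond, and O1-H3 is a new bond as well. One bond breaks: C3-H3 is lost, and that hydrogen ends on O1. Two others change their drawn order. N6-O1 drops to a single bond, and C7-C4 drops to a single bond too. In the product, C3, C4 and C7 make up a three-membered carbon ring, and C4 carries the nitrogen with its two hydroxyl groups.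

Where were the geometries found? The saddle point and the minima on both sides were optimised at B3LYP-D3(BJ)/def2-SVP; the two remaining levels are single points on those structures. Before any energy, fix the convention: barriers are counted from the separated molecules; unless something else is named they are given in electronic energy, in the gas phase, at B3LYP-D3(BJ)/def2-SVP.

Now you can ask what is open. How much does the number differ once you leave the geometry's own level? Which way does each shift go?

Take the level with the same basis set to begin with: in electronic energy in the gas phase, the change from B3LYP-D3(BJ)/def2-SVP to B3LYP/def2-SVP//B3LYP-D3(BJ)/def2-SVP raises the barrier, counted from the separated molecules, by 5.9 kcal/mol. Then comes the remaining level: in electronic energy in the gas phase, the change from B3LYP-D3(BJ)/def2-SVP to M06-2X/def2-TZVP//B3LYP-D3(BJ)/def2-SVP raises the barrier, counted from the separated molecules, by 4.3 kcal/mol.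

And how high is the barrier itself at each level? For the geometry's own level the computed result is a 64.8 kcal/mol barrier in electronic energy above the separated molecules at B3LYP-D3(BJ)/def2-SVP in the gas phase. The single point next in our order yields a 70.7 kcal/mol barrier in electronic energy above the separated molecules at B3LYP/def2-SVP//B3LYP-D3(BJ)/def2-SVP in the gas phase. For the third level the calculation gives a 69.2 kcal/mol barrier in electronic energy above the separated molecules at M06-2X/def2-TZVP//B3LYP-D3(BJ)/def2-SVP in the gas phase.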